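Bonds to make and bonds to break: you read them by their labels in `O=[CH:8][NH:7]O.N[CH:1]=[O:6]>>N[C@H:1]([O:6][CH:8]=O)[NH:7]O`. What is called its class here: steps of two public data sets, computed anew, whose bonds form, break and change in order between the same elements and in the same pattern as this one's. Which bonds are they in this step? N7-C1 forms and C8-O6 forms, while N7-C8 breaks and C1-O6 drops to a single bond.

Now look at the two molecules you start from. The one on the left is a formamide whose nitrogen carries a hydroxyl group. Its carbon C8 bears one hydrogen, a doubly bonded oxygen that has no label, and the nitrogen N7. That nitrogen bears one hydrogen and the hydroxyl group beside C8. The one on the right is plain formamide. Its carbon C1 bears one hydrogen, an amino group, and the oxygen O6 by a double bond.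

What must happen to these atoms? The link between N7 and C8 is given up, and each of the two atoms takes a new neighbour from the other molecule: N7 takes C1, and C8 takes O6. How many atoms take part in this exchange? Four: N7, C1, O6 and C8. At the saddle point these reacting atoms form a ring of four atoms.

And the hydrogens? Each of the three stays on its own atom, and no hydrogen changes place. What is new in the product? Two molecules have become one. C1 now bears N7 and O6 by single bonds beside its amino group and its hydrogen, and it is a stereocentre as drawn. O6 now bridges C1 and C8, and that end of the product is a formate ester.

Barriers from the separated molecules, in electronic energy, in the gas phase, on geometries optimised at B3LYP-D3(BJ)/def2-SVP. 37.4 kcal/mol at B3LYP/def2-SVP, 33.3 kcal/mol at B3LYP-D3(BJ)/def2-SVP: this step's barrier moves by -4.1 kcal/mol between the two. In its class, 121 steps computed alike, the same change comes to -5.4 kcal/mol in the median and to between -7.3 kcal/mol and -4.1 kcal/mol in eight of ten: this step lies at the upper edge of that span. What to allow for on a next step of this class computed alike: 1.9 kcal/mol around the barrier at B3LYP/def2-SVP with the class's median added, as in eight of ten or more of these steps. On this step itself 37.4 kcal/mol with the median added gives 32.0 kcal/mol, 1.3 kcal/mol from the 33.3 kcal/mol at B3LYP-D3(BJ)/def2-SVP: within that allowance; taken as it is, the barrier at B3LYP/def2-SVP misses that at B3LYP-D3(BJ)/def2-SVP by 4.1 kcal/mol; this step is itself among the 121 steps counted.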